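`N#C[C:2]1=[CH:1][CH:6]=[CH:8]C1.C[CH:7]=[O:5]>>C[C@H:7]1[C@@H:8]2C[C@@:2](C#N)([CH:1]=[CH:6]2)[O:5]1`

`N#C[C:2]1=[CH:1][CH:6]=[CH:8]C1.FC(F)(F)[CH:7]=[O:5]>>N#C[C@:2]12C[C@H:8]([CH:6]=[CH:1]1)[C@H:7](C(F)(F)F)[O:5]2`

The pair shown is made of two reactions of a single class: from left to right as drawn, a hetero-Diels-Alder reaction of a diene with a heterodienophile each time.

The same diene stands on the left-hand side of both reactions: a five-membered carbon ring with double bonds C1-C2 and C8-C6, a cyano group on C2, and one methylene carbon between C2 and C8. Its partner is an aldehyde, with C7 double-bonded to O5: acetaldehyde in the methyl member, trifluoroacetaldehyde in the trifluoromethyl member. The right-hand side of each reaction is one bicyclic molecule. It has two bonds that the left-hand side lacks, C8-C7 and C2-O5, and these close a six-membered ring of C2, C1, C6, C8, C7 and O5, with the methylene carbon bridging C2 and C8. No pair of atoms bonded on the left-hand side is parted on the right-hand side. C1-C2, C8-C6 and C7-O5 each drop to a single bond, and C6-C1 rises to a double bond. The one group changed from member to member is the group on C7: a methyl group in the methyl member, a trifluoromethyl group in the trifluoromethyl member. On the left-hand side it sits on the aldehyde carbon C7, an atom whose bond to O5 changes; on the right-hand side it sits on the same atom, which carries the new bond C8-C7.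

Only the medium changes; the reaction energies stay electronic and at B3LYP-D3(BJ)/def2-SVP; lower means further towards the negative; at 1.0 kcal/mol or less apart, two reaction energies are too close to call; the same structures, those optimised in the gas phase, are used in both media; right-hand side less left-hand side, taken between the separate, relaxed molecules of the two sides: that is either member's reaction energy. In the gas phase, -1.4 kcal/mol is computed as the reaction energy of the methyl member, -9.5 kcal/mol as that of the trifluoromethyl member, so that the trifluoromethyl member lies 8.1 kcal/mol lower. For the reaction energy in a conductor-like polarizable continuum model of acetonitrile the calculation returns 2.0 kcal/mol for the methyl member and -7.7 kcal/mol for the trifluoromethyl member; the trifluoromethyl member's reaction energy is the lower of the two, by 9.7 kcal/mol. On paper, the trifluoromethyl member's reaction forwards and the methyl member's backwards add up to an exchange, whose energy is the trifluoromethyl member's reaction energy less the methyl member's. Putting the conductor-like model of acetonitrile in place of the gas phase shifts the methyl member's reaction energy by +3.4 kcal/mol and the trifluoromethyl member's by +1.8 kcal/mol; the difference between the two changes by 1.6 kcal/mol, from -8.1 kcal/mol to -9.7 kcal/mol. For this class the count runs over 479 pairs, which draw on 470 reactions: signs aside, the median is 2.1 kcal/mol for a reaction energy's shift and 0.6 kcal/mol for a difference's change, and 1.3 kcal/mol bounds the change in eight pairs out of ten; for the 337 pairs that can be ranked in the gas phase, the ranking in the conductor-like model of acetonitrile is the same in 318, reversed in 1 and too close to call in 18; that count includes this pair. In the case of one more pair from this class, the difference in the gas phase serves as the estimate in the conductor-like model of acetonitrile, to within 1.3 kcal/mol eight times out of ten; the ranking is kept in 318 of 337 ranked pairs; one reaction energy alone shifts by 2.1 kcal/mol in the median, at least double the 0.6 kcal/mol of a difference; whether the continuum model is right in itself, these counts do not say. The rule, applied to this pair, misses by 1.6 kcal/mol, outside the 1.3 kcal/mol allowed; the trifluoromethyl member stays the lower member, in the gas phase and in the conductor-like model of acetonitrile.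

How often such an estimate holds was counted on some computed cases of the class; for further cases it may hold less often.

With the geometries unchanged, a better level, ωB97M-V/def2-TZVP, gives gas-phase reaction energies of -6.0 kcal/mol for the methyl member and -13.3 kcal/mol for the trifluoromethyl member. In acetonitrile that makes -2.6 kcal/mol for the methyl member, which is downhill, not uphill.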